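How far can the median of a class stand in for one of its members? One rearrangement of a small nitrogen chain serves as the test.

The reactant is `[H]/[N:1]=[N:8]/[NH:5][C:6](=C)C`. A chain of three nitrogen atoms runs N1, N8, N5, and N5 carries the isopropenyl carbon C6. The product is `[H]/[N:1]=[N+:8](\[C:6](=C)C)[NH-:5]`. There C6 sits on the middle nitrogen N8, which is drawn with a positive formal charge, while N5 is left at the chain's end with a negative one. So the carbon group moves from one nitrogen to its neighbour: C6-N8 forms and N5-C6 breaks.

By what is this reaction sorted with others, and over which reactions are the numbers counted?

What makes these reactions one class: C6-N8 forms, N5-C6 breaks, and N8-N1 changes its bond order; one reactant molecule; the RGD1 data set, computed anew at B3LYP-D3(BJ)/def2-SVP. Nothing else is shared by rule. The numbers of the class are counted over 38 of the reactions of this class from the RGD1 data set that we have computed anew, each with a path of our own that joins its two ends.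

How long is the forming bond when such a group is in transit? The collected saddle points have a median C6-N8 length of 1.72 Å at the transition states of the class, and the spread runs from a 10th-percentile C6-N8 length of 1.57 Å to a 90th-percentile C6-N8 length of 2.02 Å. For the breaking bond the collection has a 10th-percentile N5-C6 length of 1.58 Å.

What do these lengths say for the case in hand, before its own saddle point is looked at? For the forming bond, the class card's estimate of 1.73 Å for C6-N8 at the transition state, made without this reaction, came out 0.11 Å too long. For the breaking bond, the class card's estimate of 1.74 Å for N5-C6 at the transition state, made without this reaction, came out 0.04 Å too short.

And the saddle point itself? The optimised structure has lengths of 1.62 Å for C6-N8 and 1.78 Å for N5-C6 at the transition state. Set side by side, N5-C6 at the transition state, 1.78 Å, is longer than C6-N8, 1.62 Å. As to its place on the path, the saddle point is late.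

Now the energies, and with them a convention: what follows is electronic energy at ωB97M-V/def2-TZVP on geometries from B3LYP-D3(BJ)/def2-SVP in the gas phase wherever nothing else is named, with each barrier counted from the minimum at the reactant end of the path.

What does the class offer as an anchor? Its barriers have a median barrier of the class of 57.8 kcal/mol in electronic energy above the minimum at the reactant end of the path. Toward the upper end of the spread stands a 90th-percentile barrier of the class of 72.7 kcal/mol.

What becomes of this when it is turned on the one reaction? In the test, the class card's estimate of 57.2 kcal/mol for the barrier in electronic energy above the minimum at the reactant end of the path at ωB97M-V/def2-TZVP//B3LYP-D3(BJ)/def2-SVP in the gas phase, made without this reaction, came out 15.4 kcal/mol too low.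

How far does such an estimate lie from the calculated barriers across the collection? The count gives a mean absolute error of 16.0 kcal/mol for the card's own estimate of the barrier in electronic energy (the median of the other members), each member left out in turn.

What does the calculation of this reaction itself find? Between reactant and charge-separated product it has a reaction energy of 24.0 kcal/mol in electronic energy between the minima at the two ends of the path at ωB97M-V/def2-TZVP//B3LYP-D3(BJ)/def2-SVP in the gas phase. The shift of C6 from N5 to N8 passes over a barrier of 72.6 kcal/mol in electronic energy above the minimum at the reactant end of the path at ωB97M-V/def2-TZVP//B3LYP-D3(BJ)/def2-SVP in the gas phase.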